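Which bonds are made and changed in `C/[N:3]=[N+:9](\C)[N-:1]C(=O)C(F)(F)F.CO[C:5](C)=[CH2:8]>>CO[C@@:5]1(C)[N:1](C(=O)C(F)(F)F)[N:9](C)[N:3](C)[CH2:8]1`, and what barrier does this step have?

The step drawn here, read from left to right, is a 1,3-dipolar cycloaddition of an azimine to an alkene.

Two bonds have to be made, N3-C8 and N1-C5, and no bond is broken outright. C8-C5, the double bond of the alkene, drops to a single bond, and N3-N9, the double bond of the azimine, drops to a single bond in the same step. The azimine is an open chain of three nitrogen atoms, N3, N9 and N1. N3, at one end of the chain, carries a methyl group. N9, the middle atom, carries a second methyl group and the formal positive charge. N1, at the other end, carries the formal negative charge and a trifluoroacetyl group, attached through its carbonyl carbon. The two carbons of the alkene differ: C8 is a methylene end with two hydrogens, and C5 carries a methoxy group and a methyl group. The new bonds join the ends of the chain to the ends of the alkene: N3 pairs with the methylene end C8, and N1 pairs with C5. At the saddle point the reacting atoms form a ring of five atoms, and the transition state is exo. Endo and exo go by the alkene's methyl group here, and not by its ether group. The product is a saturated ring of five atoms, three nitrogens in a row and two carbons, with no formal charges. C5 is now a stereocentre, bearing the methoxy group, the methyl group, N1 and C8.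

The geometries come from B3LYP-D3(BJ)/def2-SVP; the barriers, electronic energies in the gas phase, count from the separated molecules. This step's barrier reads 15.1 kcal/mol at B3LYP/def2-SVP and 4.1 kcal/mol at B3LYP-D3(BJ)/def2-SVP, a move by -11.0 kcal/mol. For that change the class's median is -10.3 kcal/mol over 154 steps computed alike; eight of ten lie between -11.6 kcal/mol and -8.5 kcal/mol; this step lies inside that span. A next step of this class computed alike: its barrier at B3LYP/def2-SVP plus the class's median, give or take 1.8 kcal/mol, is what to expect at B3LYP-D3(BJ)/def2-SVP: it held in eight of ten or more of these steps. This step's own sum, 4.8 kcal/mol, misses its barrier at B3LYP-D3(BJ)/def2-SVP by 0.7 kcal/mol: within the allowance. On the same geometries the more reliable ωB97M-V/def2-TZVP gives this step a barrier of 13.0 kcal/mol.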